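`ClC(Cl)(Cl)[C:8](=[NH:2])[O:7][CH2:5]/[CH:6]=[CH:1]/c1ccccc1`

Notes to self, one step, drawing before numbers. The imidate carbon C8 carries a trichloromethyl group, is double-bonded to N2, which holds one hydrogen, and is single-bonded to O7. O7 is bonded to the methylene carbon C5, C5 to C6, and C6 shares a double bond, drawn trans, with C1, which carries a phenyl ring and one hydrogen. The whole reaction as drawn: `ClC(Cl)(Cl)[C:8](=[NH:2])[O:7][CH2:5]/[CH:6]=[CH:1]/c1ccccc1>>ClC(Cl)(Cl)[C:8]([NH:2][C@H:1](c1ccccc1)[CH:6]=[CH2:5])=[O:7]`. As drawn, from left to right, this step is a [3,3]-sigmatropic rearrangement of an allylic imidate to an amide (the Overman type).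

The left side is one open-chain molecule, and N2, C8, O7, C5, C6 and C1 run along it as a chain of six atoms, with N2 and C1 at its two ends and unbonded. The right side is an isomer of it, an amide whose nitrogen N2 is bonded to C1. The new bond is N2-C1, joining the two ends of that chain. The bond that is gone is O7-C5, and C5 has no oxygen on the right. C8-O7 rises to a double bond, and N2-C8 drops to a single bond. C5-C6 rises to a double bond, and C6-C1 drops to a single bond. C5 is now a methylene end, and C5 and C6 make up a vinyl group on C1. C1 on the right has four different partners, namely N2, the phenyl ring, C6 and one hydrogen, and it is drawn as a stereocentre with one defined configuration.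

Only the level of the energy changes: the geometries are those of B3LYP-D3(BJ)/def2-SVP; electronic energies in the gas phase are used throughout; each reaction energy is taken between the reactant and the product, each at its lowest located minimum. The reaction energy of this step is -15.9 kcal/mol at B3LYP-D3(BJ)/def2-SVP, -14.9 kcal/mol at ωB97M-V/def2-TZVP: the reaction energy shifts by +1.0 kcal/mol. For this class (279 counted steps), the same change of level shifts the reaction energy by +2.6 kcal/mol in the median, by +0.6 kcal/mol to +4.7 kcal/mol in eight of ten; among those counted, this step lies inside that span. As to a further step of the class, its reaction energy at B3LYP-D3(BJ)/def2-SVP plus 2.6 kcal/mol stands for the one at ωB97M-V/def2-TZVP, allowing 2.1 kcal/mol, that span's farthest reach from its median; that margin is on the change of level alone. This step by the rule: -15.9 kcal/mol plus 2.6 kcal/mol comes to -13.3 kcal/mol; the value computed at ωB97M-V/def2-TZVP is -14.9 kcal/mol, 1.6 kcal/mol away, inside the margin.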